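A: The forecaster's first thought concerned this drawing: `OC[C@H](N1[C@H](c2cccc(Oc3ccc(C(C)(C)C)cc3)c2)SCC1=O)[C@@](OC)([NH2+:4]CCC)[O-:7].c1[c:1](=[O:5])[nH:10]ccc1>>[C@@H](CO)(N1[C@@H](SCC1=O)c1cccc(Oc2ccc(C(C)(C)C)cc2)c1)[C@@]([OH:7])(OC)[NH:4]CCC.[OH:5][c:1]1cccc[n:10]1`. It pictured the pyridone as a two-point relay on the adduct.

B: Before we go on, what can anyone read off the drawing itself?

A: H4 sits on N4, which bears the positive charge, and O7 bears the negative charge. H10 sits on N10 of the pyridone, and O5 is double-bonded to C1 there. In the products O7-H10 and H4-O5 are new bonds, while N4-H4 and N10-H10 are lost. The two molecules each give up one proton and take up one. The methoxy group and the sulfur-containing ring of the adduct carry none of the changing bonds. The change drawn is a proton relay via 2-pyridone that turns a zwitterionic tetrahedral adduct into the neutral one.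

B: Take the energy. What did the forecaster reason from the structures?

A: It reasoned that the charge-separated reactant should lie high in the gas phase. It argued that losing the charge separation would release much more energy than tautomerising the pyridone would cost. It concluded that the step should be strongly downhill and that the barrier should shrink accordingly.

B: Anything on top of that?

A: It expected the loss of zero-point energy in the two stretching modes to pull the barrier down further. A tightened ring should add a little free energy back.

B: And the two lengths it guessed at?

A: The forecaster judged the bare alkoxide to be by far the strongest base present. It thought the pyridone proton fairly acidic. H10 should therefore be drawn strongly toward O7 and should stand close to O7 at the saddle.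

B: And H4?

A: The forecaster reasoned that O5 would become more basic as H10 left N10. It expected that coupling to stretch N4-H4 clearly.

B: Now the calculation. Where do its numbers come from?

A: The energies and geometries rest on OrbMol v2, a neural network potential. As to the energies, the zero is the minimum on the reactant side, in gas-phase free energy (low modes after Grimme, at 298 K and 1 atm); in that minimum the molecules lie together as one complex.

B: So how high is it?

A: The calculation arrives at a barrier that comes to 1.1 kcal/mol. The blind guess of 3.0 kcal/mol for the barrier ended up 1.9 kcal/mol too high. One conformer and arrangement of the partners was followed, and a lower one is not ruled out.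

B: Now the bonds, beginning with O7-H10.

A: Wiberg bond orders were computed with GFN2-xTB. The computed structures show an O7-H10 length of 0.99 Å at the path's end and O7-H10 measuring 1.15 Å at the transition state. The guess of 1.22 Å for O7-H10 was 0.07 Å too long.

B: And its partner at the pyridone oxygen, H4-O5?

A: That bond shows H4-O5 of length 1.01 Å at the path's product end and H4-O5 measuring 1.47 Å at the saddle point. H4-O5 at the saddle point, 1.47 Å, is longer than O7-H10, 1.15 Å.

B: What do the bond orders add for these two?

A: The saddle point carries an O7-H10 bond order of 0.50 in the transition structure beside an H4-O5 bond order of 0.20.

B: And inside the pyridone, around N10 and C1?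

A: That side shows N10-H10 of length 1.05 Å at the path's start and N10-H10 measuring 1.35 Å at the saddle point. Its bonds at the transition state carry an N10-H10 bond order of 0.36 and an O5-C1 bond order of 1.39.

B: That leaves N4.

A: The bond there carries an N4-H4 bond order of 0.69. Its lengths are N4-H4 measuring 1.04 Å in the path's first minimum and N4-H4 measuring 1.10 Å in the transition structure. The forecast of 1.20 Å for N4-H4 ended up 0.10 Å too long. The potential imitates ωB97M-V in def2-TZVPD. A fit to DFT on like steps lowered the energy of the saddle point by three tenths of a kcal/mol.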